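`C[Si](C)(C)C[c:6]1[n:3][n:1][n:4](C)[n:8]1`

Bonds to keep straight: C6-N3 and N4-N1 have to break in `C[Si](C)(C)C[c:6]1[n:3][n:1][n:4](C)[n:8]1>>C[Si](C)(C)C[C:6]#[N+:8][N-:4]C.[N:1]#[N:3]`, and the two other bonds that change, C6-N8 and N1-N3, stay in place and end up as triple bonds. As drawn, from left to right, this step is a loss of dinitrogen from a 2,5-disubstituted tetrazole to a nitrile imine.

Reactant, for my own reference: a five-membered ring with C6 as its one carbon and N3, N1, N4 and N8 as its four nitrogens. Going round, C6 is bonded to N3, N3 to N1, N1 to N4, N4 to N8, and N8 back to C6. Two ring atoms carry substituents. N4 bears a methyl group. C6 bears a methylene carbon, and that carbon is attached to a silicon with three methyl groups, so the whole substituent is a trimethylsilylmethyl group. N3, N1 and N8 carry nothing beyond their ring bonds, and the reactant is drawn neutral, with no formal charges.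

Note the layout: the two substituted ring atoms are separated by N8 on one side and by N3 and N1 on the other. The two breaking bonds flank N3 and N1, so cutting them takes that pair out of the ring as one unit and leaves C6, N8 and N4 as an open chain.

What is new on the right: N1 and N3 are now a free dinitrogen molecule, joined by a triple bond and bearing no substituents. In the open chain, C6 has its triple bond to N8 and still holds the trimethylsilylmethyl group, N8 has a formal positive charge, and N4 has a formal negative charge and still holds its methyl group. All bonds at silicon stay as drawn on both sides.

Counted from the reactant at its lowest located minimum; in this class one molecule passes through the saddle point; all at B3LYP-D3(BJ)/def2-SVP in the gas phase, the geometries and harmonic frequencies too. Vibrations keep half a quantum each even at absolute zero: the zero-point energy; its change on the way to the saddle point goes into the barrier. The barrier goes from 43.3 kcal/mol in electronic energy to 39.7 kcal/mol with zero-point energy: by -3.6 kcal/mol. 197 reactions counted for the class: a median correction of -3.7 kcal/mol, four in five between -3.9 kcal/mol and -3.6 kcal/mol. A margin of 0.2 kcal/mol around the electronic barrier less 3.7 kcal/mol took in at least four in five of these reactions: keep it for a further reaction. For this reaction the median correction gives 39.6 kcal/mol, the computed barrier 39.7 kcal/mol: a gap of 0.1 kcal/mol, inside the margin.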